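`COC(=O)[c:4]1[n:5][n:1][cH:3][n:9][n:7]1.COC[C:11]#[C:10]C`

The bonds to be made and broken at C3, C4, C10 and C11 are read from the reaction as drawn, `COC(=O)[c:4]1[n:5][n:1][cH:3][n:9][n:7]1.COC[C:11]#[C:10]C>>COC[C:11]1=[C:10](C)[C@@:4]2(C(=O)OC)[N:5]=[N:1][C@@H:3]1[N:9]=[N:7]2`. The step drawn here, read from left to right, is a Diels-Alder reaction of an azine with an alkyne. Two molecules stand on the left. One is a six-membered ring of four nitrogen atoms and two carbon atoms, with its ring atoms running C4, N5, N1, C3, N9, N7 and back to C4. C4 carries a methyl ester group, and C3 carries a hydrogen atom. The other molecule is the alkyne, whose triple bond joins C10 and C11; C10 carries a methyl group, and C11 carries a methoxymethyl group. The right side holds one bicyclic molecule, in which two bridgehead carbons are linked by three bridges of two atoms each: two of nitrogen and one of carbon. The new bonds are C4-C10, between the ester-bearing and the methyl-bearing carbon, and C3-C11, between the hydrogen-bearing and the methoxymethyl-bearing carbon. The step breaks no bond outright. C10-C11 drops to a double bond. C4-N5, C4-N7, N1-C3 and N9-C3 each drop to a single bond. N5-N1 and N7-N9 each rise to a double bond. C4 is the bridgehead bonded to N5, N7, C10 and the ester carbon, and C3 is the bridgehead bonded to N1, N9, C11 and its hydrogen atom. The comparison is of electronic energies in the gas phase; the geometries come from B3LYP-D3(BJ)/def2-SVP and stay the same at both levels; reaction energies are differences between the separate, relaxed molecules of the two sides. The reaction energy of this step is -42.9 kcal/mol at B3LYP-D3(BJ)/def2-SVP, -37.1 kcal/mol at B3LYP-D3(BJ)/def2-TZVP; that is a shift of +5.8 kcal/mol. Among the 182 steps counted for this class, the shift has its median at +5.2 kcal/mol; +4.1 kcal/mol to +6.1 kcal/mol holds eight of ten; among those counted, this step lies inside that span. For a further step of this class, the class's rule gives that step's reaction energy at B3LYP-D3(BJ)/def2-TZVP as the one at B3LYP-D3(BJ)/def2-SVP plus 5.2 kcal/mol, with a margin of 1.1 kcal/mol, as far as that span reaches from the median; that margin is on the change of level alone. Worked on this step, -42.9 kcal/mol plus 5.2 kcal/mol makes -37.7 kcal/mol; the value computed at B3LYP-D3(BJ)/def2-TZVP is -37.1 kcal/mol; the difference, 0.6 kcal/mol, is inside the margin; if the 5.2 kcal/mol is left out, the gap comes to 5.8 kcal/mol.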